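The methyl member: `C[C:2]([CH:9]=[CH2:8])=[CH2:1].O=C1C=C(Cl)C(=O)[CH:5]=[CH:4]1>>C[C:2]1=[CH:9][CH2:8][C@@H:4]2C(=O)C=C(Cl)C(=O)[C@@H:5]2[CH2:1]1`

The fluoro member: `F[C:2]([CH:9]=[CH2:8])=[CH2:1].O=C1C=C(Cl)C(=O)[CH:5]=[CH:4]1>>O=C1C=C(Cl)C(=O)[C@H:5]2[CH2:1][C:2](F)=[CH:9][CH2:8][C@@H:4]12`

The pair shown is made of two reactions of a single class: from left to right as drawn, a Diels-Alder reaction each time.

Both members start from the same quinone: a six-membered ring with two ketone groups, a chlorine on one ring double bond and two hydrogens on the other, C4-C5. Its partner on the left-hand side is a diene with four chain carbons, its double bonds C2-C1 and C8-C9 joined by the single bond C9-C2. On the right-hand side of each reaction stands one molecule with two fused six-membered rings. Two bonds are new there, C8-C4 and C1-C5, and they close a ring of C1, C2, C9, C8, C4 and C5 onto the quinone ring. C4-C5, C2-C1 and C8-C9 each drop to a single bond. C9-C2 rises to a double bond. The one change from member to member is the group on C2: a methyl group in the methyl member, a fluorine atom in the fluoro member. On the left-hand side that group sits on an atom whose bonds change, a double-bond carbon of the diene. On the right-hand side it is still on C2, now one end of the double bond C9-C2, with C1 of the new bond C1-C5 next door and C8 two bonds away.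

What is compared throughout is the reaction energy at B3LYP-D3(BJ)/def2-SVP in the gas phase; one definition serves both members: right-hand side less left-hand side, taken between the separate, relaxed molecules of the two sides; the four numbers rest on the structures optimised at B3LYP-D3(BJ)/def2-SVP, on which the harmonic frequencies are computed at the same level; which member has the lower, that is the more negative, reaction energy is said only for differences above 1.0 kcal/mol; the conditions behind a free energy are an ideal gas at 1 atm for each molecule, and 298.15 K; a product that is one molecule has less free motion than the two reactants had, and only the free energy counts that loss of entropy.

The methyl member has a reaction energy of -44.5 kcal/mol in electronic energy, the fluoro member one of -43.2 kcal/mol; the difference comes to 1.3 kcal/mol, and the lower value belongs to the methyl member.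

The methyl member's reaction energy in free energy amounts to -25.9 kcal/mol, the fluoro member's to -24.4 kcal/mol, so that the methyl member lies 1.5 kcal/mol lower.

Run the fluoro member's reaction forwards and the methyl member's backwards, on paper: the energy of that exchange is the fluoro member's reaction energy less the methyl member's.

The shifts from electronic energy to free energy are +18.6 kcal/mol (the methyl member) and +18.8 kcal/mol (the fluoro member); the difference was +1.3 kcal/mol and becomes +1.5 kcal/mol: a change of 0.2 kcal/mol.

Within the class (3,577 counted pairs from 3,821 reactions), signs aside, the median is 18.9 kcal/mol for a reaction energy's shift and 0.4 kcal/mol for a difference's change, and 0.8 kcal/mol bounds the change in eight pairs out of ten; a lower member is named in electronic energy in 2,301 pairs; in free energy that member stays lower in 2,071, gives way in none, and the call is too close in 230; this pair is part of that count.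

For one more pair from the class, the difference in electronic energy serves as the estimate in free energy, to within 0.8 kcal/mol eight times out of ten; the lower member stays the lower in 2,071 of 2,301 pairs that can be ranked; single reaction energies are shifted at least twice as much, 18.9 kcal/mol against 0.4 kcal/mol in the median; the accuracy of the harmonic treatment is not what these counts test.

For this pair the rule is off by 0.2 kcal/mol, a miss within the 0.8 kcal/mol that covers eight pairs in ten; and the methyl member keeps the lower reaction energy from electronic energy to free energy.

How often such an estimate holds was counted on some computed cases of the class; for further cases it may hold less often.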